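`CC(C)/[CH:8]=[S+:6]/[O-:2].C1CC1[CH:5]=[CH2:4]`

The single change between the two reactions is the group on C5: a cyclopropyl ring in one member, a 3-chlorophenyl ring in the other. The dipole partner is the same in both, `CC(C)/[CH:8]=[S+:6]/[O-:2]`, with C8 bonded to S6 and S6 bonded to O2. The alkene is `C1CC1[CH:5]=[CH2:4]` in the cyclopropyl member and `Clc1cccc([CH:5]=[CH2:4])c1` in the 3-chlorophenyl member; in each, C4 is the methylene end and C5 bears the group. The cyclopropyl reaction as drawn is `CC(C)/[CH:8]=[S+:6]/[O-:2].C1CC1[CH:5]=[CH2:4]>>CC(C)[C@@H:8]1[S:6][O:2][C@H:5](C2CC2)[CH2:4]1`, and the 3-chlorophenyl reaction is `CC(C)/[CH:8]=[S+:6]/[O-:2].Clc1cccc([CH:5]=[CH2:4])c1>>CC(C)[C@H:8]1[S:6][O:2][C@@H:5](c2cccc(Cl)c2)[CH2:4]1`. Two bonds form, C8-C4 and O2-C5. C4-C5 drops to a single bond, and C8-S6 drops to a single bond. The five atoms C8, S6, O2, C5 and C4 make up the ring of the products, `CC(C)[C@H]1C[C@@H](C2CC2)OS1` and `CC(C)[C@@H]1C[C@H](c2cccc(Cl)c2)OS1`.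

The changed group sits directly on an atom that gains a bond: C5 is one end of O2-C5. C4, the carbon that gains the other new bond, is the neighbour of C5. What does this exchange do to the height of the barrier? Does the new group alter how far O2-C5 has come at the transition state, or C8-C4 at the other end of the alkene? How evenly do the two bonds change, what charge sits on C5, and where does each reaction end?

On the energies, the level is ωB97M-V/def2-TZVP//B3LYP-D3(BJ)/def2-SVP in the gas phase and the energies are given in electronic energy, unless something else is named; a barrier is counted from the separated molecules. Each member's transition state is the endo one; the exo paths are not compared here. Across the pair, from the cyclopropyl member to the 3-chlorophenyl member the barrier in electronic energy above the separated molecules at ωB97M-V/def2-TZVP//B3LYP-D3(BJ)/def2-SVP in the gas phase goes down by 4.8 kcal/mol, from 20.1 kcal/mol to 15.3 kcal/mol.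

The transition states come next, and for them by bond order is meant the Wiberg bond order in the IAO basis, by charge the IAO charge, at B3LYP-D3(BJ)/def2-SVP. The group stands on C5, at one end of O2-C5, and this bond is the one to set against its partner C8-C4. Which of the two new bonds has come further in each member? C8-C4 is further along than O2-C5 at the transition state of the cyclopropyl member, and C8-C4 is further along than O2-C5 at the transition state of the 3-chlorophenyl member. The evenness of the change is given by the synchronicity: the synchronicity at the transition state of the 3-chlorophenyl member, 0.60, is smaller than that at the transition state of the cyclopropyl member, 0.76.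

C5 carries the group that was exchanged, and its charge is the next thing to compare. At this atom, the charge on C5 at the transition state of the 3-chlorophenyl member, -0.08 e, is more negative than that at the transition state of the cyclopropyl member, -0.05 e. Across the remaining measures, the two members are about the same in the mean share of their change in bond order that the two forming bonds have made, the charge on C8, the charge on O2 and the charge on C4, all at the transition state. As for the position along the path, the transition state is early in both members.

Where does each reaction end? The reaction energy in electronic energy between the separate, relaxed molecules of the two sides at ωB97M-V/def2-TZVP//B3LYP-D3(BJ)/def2-SVP in the gas phase for the cyclopropyl member, -37.3 kcal/mol, is lower than that for the 3-chlorophenyl member, -35.9 kcal/mol.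

One comparison of the two barriers remains. The barrier in electronic energy above the separated molecules at B3LYP-D3(BJ)/def2-SVP in the gas phase for the 3-chlorophenyl member, 3.5 kcal/mol, is lower than that for the cyclopropyl member, 8.1 kcal/mol.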